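`CC[O:5][C:3](=O)O.[O:8]=[NH:6]`

Start with what is drawn. C3 carries a carbonyl oxygen, a hydroxyl group and O5, and O5 carries the ethyl group. The partner is a small molecule in which N6 bears one hydrogen and is doubly bonded to O8. The step as drawn is `CC[O:5][C:3](=O)O.[O:8]=[NH:6]>>CC[O:5][NH:6][O:8][C:3](=O)O`.

What must change to get from one side to the other? C3-O5 breaks, N6-O5 forms, C3-O8 forms, and N6-O8 drops to a single bond. In the product a chain runs from the ethyl group through O5, N6 and O8 to C3. The saddle point and the minima on both sides were optimised at B3LYP-D3(BJ)/def2-SVP, and at that saddle point the reacting atoms form a ring of four atoms.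

A barrier quoted alone leaves open what has to be known here. How high is this saddle point? What do other levels give on the same geometries? How far does each of those numbers lie from the one at the geometry's own level?

The level is B3LYP-D3(BJ)/def2-SVP in the gas phase and the energies are given in electronic energy, unless something else is named; a barrier is counted from the separated molecules. The optimised structures give a barrier of 58.2 kcal/mol in electronic energy above the separated molecules at B3LYP-D3(BJ)/def2-SVP in the gas phase.

Now the single points, beginning with B3LYP/def2-SVP. This one brings a barrier of 61.8 kcal/mol in electronic energy above the separated molecules at B3LYP/def2-SVP//B3LYP-D3(BJ)/def2-SVP in the gas phase. What of M06-2X/def2-TZVP? Here the saddle point stands at a barrier of 65.8 kcal/mol in electronic energy above the separated molecules at M06-2X/def2-TZVP//B3LYP-D3(BJ)/def2-SVP in the gas phase. One single point remains. That one brings a barrier of 63.2 kcal/mol in electronic energy above the separated molecules at ωB97M-V/def2-TZVP//B3LYP-D3(BJ)/def2-SVP in the gas phase.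

How large is each shift, taken in the same order? For the first single point, set against B3LYP-D3(BJ)/def2-SVP, B3LYP/def2-SVP//B3LYP-D3(BJ)/def2-SVP raises the barrier, counted from the separated molecules, by 3.5 kcal/mol, both in electronic energy in the gas phase. For the second, set against B3LYP-D3(BJ)/def2-SVP, M06-2X/def2-TZVP//B3LYP-D3(BJ)/def2-SVP raises the barrier, counted from the separated molecules, by 7.6 kcal/mol, both in electronic energy in the gas phase. For the third, set against B3LYP-D3(BJ)/def2-SVP, ωB97M-V/def2-TZVP//B3LYP-D3(BJ)/def2-SVP raises the barrier, counted from the separated molecules, by 4.9 kcal/mol, both in electronic energy in the gas phase.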